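Student: Where along the path does the formyl carbon let go of one carbon and take hold of the other, and how high is the climb?

Tutor: Start with what the drawing shows. The reactant is `C[C:9](=[C:6](O)O)[C@@H:8](O)[CH:1]=O`. C1 is the carbon of a formyl group, and it is bonded to C8. C8 is a saturated carbon that carries a hydroxyl group and a hydrogen. Its other neighbour is C9, which bears a methyl group and is doubly bonded to C6. C6 carries two hydroxyl groups. In the product, `C/[C:9]([C:6](O)(O)[CH:1]=O)=[CH:8]\O`, the formyl group is on C6, which keeps both hydroxyl groups and has become saturated. Here is the list of changes. C6-C1 forms. C8-C1 breaks. C8-C9 rises to a double bond. C6-C9 drops to a single bond. The reacting atoms C1, C8, C9 and C6 form a ring of four atoms at the transition state.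

Before any numbers, listen to a forecaster who saw only the structures. The forecaster pictured the formyl carbon bridging its old and its new partner, bonded partly to both. It reasoned that a free acyl ion would cost too much without a surrounding medium, so a detour through an intermediate should not be open. From this it expected a single stage, and it expected the two bonds to change together. The forecaster judged the two sides of the equation to be alike in stability, so it expected a transition state in the middle of the path. For the barrier, the forecaster thought that a shift of a carbonyl carbon with no acid or base to help should be costly. It also thought that the hydroxyl groups on the receiving carbon and the carbonyl of the migrating group would soften the cost.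

Now we walk the path. Two conventions come in here: energies are given in electronic energy at B3LYP-D3(BJ)/def2-SVP in the gas phase, unless something else is named, and a barrier is counted from the minimum at the reactant end of the path. Also, the charges are IAO charges and the bond orders are of Wiberg's kind, in the IAO basis.

Look at the two bonds to C1 on the way up: at 25% of the stretch of the path in which the bonds change the electronic energy at B3LYP-D3(BJ)/def2-SVP in the gas phase is 36.2 kcal/mol above the minimum at the reactant end of the path, with C6-C1 at 2.12 Å (bond order 0.20), C8-C1 at 1.64 Å (0.85). Keep your eye on the same pair of bonds on the far side of the summit: at 76% of that stretch the energy is 38.4 kcal/mol, with C6-C1 at 1.64 Å (bond order 0.82), C8-C1 at 2.16 Å (0.19).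

As for the number of stages, the blind forecast that the path would run in one stage holds: the path runs in one stage. On the place of the summit between those two points: the forecast that the transition state would be central holds: judged by how far the bond changes have come, the transition state is central. The forecast that the two bonds would change together along the path is left without a verdict here.

That leaves your question about the height. At the top of the path the calculation finds a barrier of 58.7 kcal/mol in electronic energy above the minimum at the reactant end of the path at B3LYP-D3(BJ)/def2-SVP in the gas phase. A second functional on the same geometries yields a barrier of 58.0 kcal/mol in electronic energy above the minimum at the reactant end of the path at ωB97M-V/def2-TZVP//B3LYP-D3(BJ)/def2-SVP in the gas phase. Regarding the height, the blind forecast of 33.0 kcal/mol for the barrier in electronic energy above the minimum at the reactant end of the path at B3LYP-D3(BJ)/def2-SVP in the gas phase came out 25.7 kcal/mol too low.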